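Problem. For the rearrangement `C/[CH:3]=[C:6](/C)[NH:1][C:4](N)=O>>[H]/[N:1]=[C:6](/C)[C@@H:3](C)[C:4](N)=O`, how high is the barrier, and how long are the forming bond C4-C3 and the breaking bond N1-C4 at the transition state? On the convention of the answer: energies are given in electronic energy at B3LYP-D3/TZVP in the gas phase, unless something else is named, and a barrier is counted from the reactant as the data set optimised it on its own. Bond orders and charges are ours, at B3LYP-D3(BJ)/def2-SVP on the geometries of the RGD1 data set; the energies are that set's own, at B3LYP-D3/TZVP; the set assigned the saddle point to this reaction with a trained classifier, and it reports no path followed from it at a DFT level.

Solution. Read the two drawn structures side by side. In the reactant, N1 carries one hydrogen and is bonded to two carbons: to C6 of the alkene and to the carbonyl carbon C4, which also bears an amino group. C6 carries a methyl group and is doubly bonded to C3, which carries a methyl group and one hydrogen. In the product, C4 with its oxygen and its amino group sits on C3, which has become a stereocentre with four single bonds. N1 keeps its hydrogen and is doubly bonded to C6. So C4-C3 forms and N1-C4 breaks. Beside these two, N1-C6 rises to a double bond, and C6-C3 drops to a single bond. The hydrogen on N1 stays where it is, so the carbamoyl group is the only group that changes its place. The four reacting atoms N1, C6, C3 and C4 form a ring of four atoms at the transition state, with C4 between its old partner and its new one.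

How high should such a saddle point lie? The forecaster reasoned that a shift over a four-membered ring is poorly aligned for orbital overlap, so the barrier should be large. It thought that the carbonyl character of C4 would help, and that the amino group on C4 would blunt this help. The methyl groups were expected to change the height only slightly. The calculation gives a 63.8 kcal/mol barrier in electronic energy at B3LYP-D3/TZVP in the gas phase (above the reactant as the data set optimised it on its own). On the height: the blind forecast of 45.0 kcal/mol for the barrier in electronic energy at B3LYP-D3/TZVP in the gas phase (above the reactant as the data set optimised it on its own) lies 18.8 kcal/mol under the calculated value.

What do the two sides have to say about each other? The calculation gives a -0.3 kcal/mol reaction energy in electronic energy at B3LYP-D3/TZVP in the gas phase (between the molecules of the two sides, each as the data set optimised it on its own). For the back reaction it gives a 64.2 kcal/mol reverse barrier in electronic energy at B3LYP-D3/TZVP in the gas phase (above the product as the data set optimised it on its own).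

Where does C4 stand in the ring? The forecaster expected the breaking bond to be stretched but not gone. It reasoned that carbon-carbon bonds form at greater separation, so the forming bond should be the longer of the two. The forecaster pictured the migrating carbon roughly in the middle over the ring. The geometry of the saddle point shows 2.06 Å for C4-C3 and 1.58 Å for N1-C4 at the transition state. On the forming bond: the forecast of 2.15 Å for C4-C3 is 0.09 Å longer than the calculated value and counts as a hit. On the breaking bond: the forecast of 1.95 Å for N1-C4 is 0.37 Å longer than the calculated value.

How far has the bonding changed at these distances? A word on the quantities used: the charges are IAO charges and the bond orders are of Wiberg's kind, in the IAO basis, at B3LYP-D3(BJ)/def2-SVP on the data set's geometries. The saddle point has a C4-C3 bond order of 0.42 at the transition state and an N1-C4 bond order of 0.74. On the share of each change: C4-C3 has made 43% of its change in bond order, and N1-C4 has made 33% of its change in bond order. The two other ring bonds show an N1-C6 bond order of 1.55 and a C6-C3 bond order of 1.21. On the position of the saddle point: this is an early transition state. The charges of the three atoms involved in the shift are given as C4 with a charge of 0.46 e at the transition state, N1 with a charge of -0.27 e and C3 with a charge of -0.29 e.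

Answer: a barrier of 63.8 kcal/mol in electronic energy at B3LYP-D3/TZVP in the gas phase (above the reactant as the data set optimised it on its own); C4-C3 at 2.06 Å and N1-C4 at 1.58 Å at the transition state.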